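Drawing first, reading what sits on the reacting atoms: `CC(C)(C)/[CH:9]=[CH:4]/[CH2:2][N:7]=[N+:1]=[N-:6]>>CC(C)(C)[C@@H:9]([CH:4]=[CH2:2])[N:6]=[N+:1]=[N-:7]`. As drawn, from left to right, this step is a [3,3]-sigmatropic shift of an allylic azide (Winstein rearrangement).

Left side: a tert-butyl group sits directly on C9, an alkene carbon that also carries one hydrogen. Its partner in the double bond, C4, carries one hydrogen and is joined to C2. The two carbon substituents, the tert-butyl group on C9 and C2 on C4, stand trans across C4-C9 as drawn. C2 is a methylene carbon with two hydrogens, and its remaining bond goes to N7, the inner nitrogen of the azide group. The azide is drawn as the chain N7, N1, N6, with the formal plus charge on N1 and the formal minus charge on the terminal N6. The molecule has no ring and is neutral overall. Counting along the chain gives six reacting atoms: C9, C4, C2, N7, N1, N6, so C9 and N6 stand at the two ends. Both sides of the arrow hold the same atoms, so the two molecules are isomers.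

Now the bonds. N6-C9 forms and N7-C2 breaks. C2-C4 rises to a double bond, and C4-C9 drops to a single bond. The nitrogen chain is drawn with two double bonds on each side of the arrow, with N1 in the middle both times.

New in the product: C9 bears the azide group through N6, beside its hydrogen and the tert-butyl group, and it is a stereocentre with its configuration drawn. C4 and C2 make up a terminal vinyl group, and N7 is now the terminal nitrogen, with the formal minus charge.

Geometries from B3LYP-D3(BJ)/def2-SVP; on them electronic energies in the gas phase, barriers from the reactant at its lowest located minimum. 23.5 kcal/mol at B3LYP-D3(BJ)/def2-SVP, 26.3 kcal/mol at ωB97M-V/def2-TZVP: this step's barrier moves by +2.8 kcal/mol between the two. For that change the class's median is +2.5 kcal/mol over 54 steps computed alike; eight of ten lie between +2.2 kcal/mol and +3.3 kcal/mol; this step lies inside that span. A next step of this class computed alike: its barrier at B3LYP-D3(BJ)/def2-SVP plus the class's median, give or take 0.8 kcal/mol, is what to expect at ωB97M-V/def2-TZVP: it held in eight of ten or more of these steps. For this step the sum is 26.0 kcal/mol and the barrier at ωB97M-V/def2-TZVP 26.3 kcal/mol: 0.3 kcal/mol apart, within the allowance; without the median added the miss is 2.8 kcal/mol; this step is itself among the 54 steps counted.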